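In `C/[N:7]=[N+:9](\C)[N-:6]C(=O)C(F)(F)F.C1CC1[CH:2]=[CH2:3]>>C[N:7]1[N:9](C)[N:6](C(=O)C(F)(F)F)[CH2:3][C@H:2]1C1CC1` two bonds have to be made, N7-C2 and N6-C3, and none is broken outright. The step drawn here, read from left to right, is a 1,3-dipolar cycloaddition of an azimine to an alkene.

The azimine is an open chain of three nitrogen atoms, N7, N9 and N6. N7 carries a methyl group and is joined to N9 by a double bond. N9 carries another methyl group and the formal positive charge. N6 is joined to N9 by a single bond and carries the formal negative charge. It also bears a trifluoroacetyl group, attached through the carbonyl carbon. The alkene has a terminal double bond: C3 is a methylene end, and C2 carries one hydrogen and a cyclopropyl group.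

The two ends of the nitrogen chain are the atoms that bond to the alkene. N7 bonds to C2, the carbon with the cyclopropyl group, and N6 bonds to C3, the methylene end. N7-N9 drops to a single bond. C2-C3 drops to a single bond. The carbonyl group, the trifluoromethyl group and the three-membered carbon ring appear unchanged on both sides of the reaction as drawn.

New in the product is a saturated five-membered ring of N7, N9, N6, C3 and C2, and the two formal charges are gone. C3 is now a ring methylene, and C2 is a stereocentre bearing hydrogen and the cyclopropyl group.

Counted from the separated molecules: electronic energies, gas phase, geometries from B3LYP-D3(BJ)/def2-SVP throughout. The transition state computed for this step is the endo one. This step's barrier is 4.1 kcal/mol at B3LYP-D3(BJ)/def2-SVP and 11.1 kcal/mol at B3LYP-D3(BJ)/def2-TZVP: it moves by +7.0 kcal/mol. Of its class 162 steps are computed alike: for them that move has a median of +6.4 kcal/mol, and eight of ten lie between +4.5 kcal/mol and +7.8 kcal/mol: this step lies inside that span. The barrier at B3LYP-D3(BJ)/def2-SVP with the class's median added came within 1.9 kcal/mol of the barrier at B3LYP-D3(BJ)/def2-TZVP in eight of ten or more of these steps: allow for as much on a next step of the class. For this step too the sum came within the allowance: 10.5 kcal/mol, 0.6 kcal/mol from its barrier at B3LYP-D3(BJ)/def2-TZVP; taken as it is, the barrier at B3LYP-D3(BJ)/def2-SVP misses that at B3LYP-D3(BJ)/def2-TZVP by 7.0 kcal/mol; this step is one of the 162 steps counted.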